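Which bonds change in the step `C=C/[CH:1]=[N+:5](/C)[O-:4].c1coc([C:6]#[N:2])n1>>C=C[C@@H:1]1[N:5](C)[O:4][C:6](c2ncco2)=[N:2]1`, and what does the calculation give for its barrier?

The open-chain reactant has a vinyl group and one hydrogen on C1, which is double-bonded to N5. N5 bears a methyl group and O4, and as drawn N5 carries a formal positive charge and O4 a formal negative charge. The other reactant is an oxazole with a cyano group: C6 and N2 make up that group, joined by a triple bond, and C6 is bonded to the ring carbon that stands between the ring oxygen and the ring nitrogen. That ring has five atoms: three carbons, one oxygen and one nitrogen. The step drawn here, read from left to right, is a 1,3-dipolar cycloaddition of a nitrone to a nitrile.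

The reacting atoms of the nitrone are C1 and O4, and those of the nitrile are N2 and C6. Two bonds form: C1-N2 joins the carbon of the nitrone to the nitrogen of the nitrile, and O4-C6 joins the oxygen of the nitrone to the carbon of the nitrile. C1-N5 drops to a single bond. N2-C6, a triple bond in the nitrile, is drawn as a double bond in the product.

The product holds a new ring of five atoms. Its members are C1, N2, C6, O4 and N5. C1 now bears the vinyl group, one hydrogen, N2 and N5, and is a stereocentre as drawn. C6 bears the oxazole ring, O4 and the double bond to N2. N5 bears the methyl group, C1 and O4, and both formal charges are gone.

Gas phase, electronic energies, barriers from the separated molecules; the geometries come from B3LYP-D3(BJ)/def2-SVP. This step's barrier is 17.6 kcal/mol at B3LYP/def2-SVP and 11.6 kcal/mol at B3LYP-D3(BJ)/def2-SVP: it moves by -6.0 kcal/mol. Over 49 steps of the class, computed alike, that change has a median of -6.4 kcal/mol; its middle eight tenths run from -7.1 kcal/mol to -5.6 kcal/mol: this step lies inside that span. Add the class's median to a barrier at B3LYP/def2-SVP: in eight of ten or more of these steps the sum lay within 0.8 kcal/mol of the barrier at B3LYP-D3(BJ)/def2-SVP; on a next step of the class allow for as much. For this step too the sum came within the allowance: 11.2 kcal/mol, 0.4 kcal/mol from its barrier at B3LYP-D3(BJ)/def2-SVP; with nothing added the two barriers lie 6.0 kcal/mol apart; this step is itself among the 49 steps counted.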